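A: The step is `CC(=O)O[C@:1]1(C)[CH2:9][CH:7]=[N:3]1>>CC(=O)O/[C:1](C)=[N:3]/[CH:7]=[CH2:9]`. C9-C1 is the one bond that breaks, and no bond forms between atoms that were apart.

B: What happens to the other ring bonds?

A: C9-C7 rises to a double bond, N3-C1 rises to a double bond, and C7-N3 drops to a single bond. The step drawn here, read from left to right, is a four-electron ring opening of a 1-azetine.

B: Which groups sit on the reacting atoms?

A: C1 carries a methyl group and an acetoxy group, C9 is a methylene carbon, and C7 bears one hydrogen. The drawn ring has four atoms.

B: Then there are three open questions. How long is C9-C1 at the saddle point, how do the other bonds stand there, and does charge gather on either end of the breaking bond?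

A: Start with the geometry. The optimised structures have C9-C1 measuring 1.57 Å at the reactant end of the path and C9-C1 measuring 2.13 Å at the transition state.

B: And the bonding at that point?

A: By bond order is meant the Wiberg bond order in the IAO basis, by charge the IAO charge, at B3LYP-D3(BJ)/def2-SVP. The saddle point has a C9-C1 bond order of 0.51 at the transition state, alongside a C9-C7 bond order of 1.36. The nitrogen bonds stand at an N3-C1 bond order of 1.29 and a C7-N3 bond order of 1.56.

B: Where does that place it between the two ends?

A: C9-C1 stands at 50% of its change in bond order. In the calculation, the transition state is central, and along the path the bonds change in one stage.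

B: What about the charges on the two carbons that part?

A: The methylene end runs from -0.31 e on C9 at the reactant end of the path to -0.38 e on C9 at the transition state. The ring carbon bearing the acetoxy group runs from 0.33 e on C1 at the reactant end of the path to 0.35 e on C1 at the transition state.

B: How high is the pass, and where does the step end?

A: Unless something else is named, barriers are counted from the reactant at its lowest located minimum and given in electronic energy, in the gas phase, at ωB97M-V/def2-TZVP//B3LYP-D3(BJ)/def2-SVP. The calculation gives a barrier of 33.3 kcal/mol at ωB97M-V/def2-TZVP//B3LYP-D3(BJ)/def2-SVP in the gas phase, in electronic energy, above the reactant at its lowest located minimum. The step ends with a reaction energy of -4.7 kcal/mol at ωB97M-V/def2-TZVP//B3LYP-D3(BJ)/def2-SVP in the gas phase, in electronic energy, between the reactant and the product, each at its lowest located minimum.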